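`c1ccc([N+:2](=[CH2:7])[O-:1])cc1.NC(=O)[CH:4]=[CH2:8]`

Two bonds have to be made in this reaction, C7-C4 and O1-C8, and none has to be broken outright. Of the double bonds as drawn, C7-N2 drops to a single bond, and C4-C8 drops to a single bond. Written out for the phenyl member, the reaction is `c1ccc([N+:2](=[CH2:7])[O-:1])cc1.NC(=O)[CH:4]=[CH2:8]>>NC(=O)[C@H:4]1[CH2:7][N:2](c2ccccc2)[O:1][CH2:8]1`. C7 and O1 are the two ends of one reactant, joined through N2. C4 and C8 are the two carbons of the double bond in the other reactant, `[CH2:8]=[CH:4]C(N)=O`, which is common to all four members. C4 carries the amide group, and C8 is a methylene end, as is C7. In the reactant, N2 bears a formal positive charge and O1 a formal negative charge; in the product both are neutral. The drawn product holds a five-membered ring that runs O1, N2, C7, C4, C8, with the amide group on C4, the ring atom between C7 and C8. C4 is a stereocentre in each drawn product.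

The series varies one thing: the group on N2. The reactants are `[CH2:7]=[N+:2]([O-:1])c1ccccc1` for the phenyl member, `[CH2:7]=[N+:2]([O-:1])C1CC1` for the cyclopropyl member, `[CH2:7]=[N+:2]([O-:1])CC` for the ethyl member and `C=CC[N+:2](=[CH2:7])[O-:1]` for the allyl member, and the products are `NC(=O)[C@@H:4]1[CH2:8][O:1][N:2](c2ccccc2)[CH2:7]1`, `NC(=O)[C@@H:4]1[CH2:8][O:1][N:2](C2CC2)[CH2:7]1`, `CC[N:2]1[CH2:7][C@@H:4](C(N)=O)[CH2:8][O:1]1` and `C=CC[N:2]1[CH2:7][C@H:4](C(N)=O)[CH2:8][O:1]1`, in the same sequence. N2 lies between C7 and O1, and it is the one atom of these three that takes part in neither new bond. The varied group is bound to that atom, and none of its own atoms is among the reacting ones. In every product, N2 ends up with three single bonds, to O1, to C7 and to the varied group.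

As drawn, the members can be grouped in two ways. By the atom bound to N2, the ethyl and allyl members belong together: there it is a methylene carbon in an open chain. In the phenyl and cyclopropyl members it is a ring atom, of a six-membered ring in one case and of a three-membered ring in the other. By double bonds in the group, the cut runs elsewhere. In the phenyl member the atom on N2 is itself part of the ring's alternating double bonds, in the allyl member a double bond starts one carbon away from the atom on N2, and the ethyl and cyclopropyl members have no double bond in the group at all.

Two questions are open. How high is the barrier of each member, and which other quantity changes from member to member along with it? What follows takes the quantities one at a time and offers no cause for any single member.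

Energies come in here. Unless something else is named, an energy here is an electronic energy at ωB97M-V/def2-TZVP on geometries from B3LYP-D3(BJ)/def2-SVP in the gas phase, and a barrier is counted from the separated molecules. The members are compared by their exo transition states, and the endo ones are left out. The calculation sets the four members out in rising order of the barrier in electronic energy above the separated molecules at ωB97M-V/def2-TZVP//B3LYP-D3(BJ)/def2-SVP in the gas phase: the phenyl member, 6.5 kcal/mol; the allyl member, 8.6 kcal/mol; the ethyl member, 9.9 kcal/mol, and the cyclopropyl member, 10.7 kcal/mol, about the same. Across the series it finds a range of 4.2 kcal/mol between the lowest and the highest value of the barrier in electronic energy above the separated molecules at ωB97M-V/def2-TZVP//B3LYP-D3(BJ)/def2-SVP in the gas phase in the series.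

Does the reaction energy change from member to member along with the barrier? Each reaction closes the same ring from the same two kinds of reactant, and the group on N2 is carried through to the product. The computed values stand in rising order of the reaction energy in electronic energy between the separate, relaxed molecules of the two sides at ωB97M-V/def2-TZVP//B3LYP-D3(BJ)/def2-SVP in the gas phase: the phenyl member, -38.8 kcal/mol; the cyclopropyl member, -35.9 kcal/mol, and the allyl member, -35.8 kcal/mol, and the ethyl member, -35.6 kcal/mol, about the same.

A reaction energy belongs to the two sides of the reaction, so the next look goes to the point in between. How long is C7-C4 at the transition state? The optimised structures place the members in rising order of the length of C7-C4 at the transition state: the cyclopropyl member, 2.14 Å; the ethyl member, 2.21 Å, and the allyl member, 2.22 Å, and the phenyl member, 2.23 Å, about the same. The other forming bond comes out in rising order of the length of O1-C8 at the transition state: the cyclopropyl member, 2.02 Å, and the allyl member, 2.03 Å, and the ethyl member, 2.03 Å, about the same; the phenyl member, 2.08 Å.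

Lengths of two different bonds stand on two different scales. A common measure is the bond order, and bond orders are Wiberg bond orders in the IAO basis, at B3LYP-D3(BJ)/def2-SVP. With it, one can ask of each member how far each new bond has come on its way to the product, and whether one of the two stands apart.

C7-C4 has covered 36% of the way to its product bond order at the transition state of the phenyl member, and O1-C8 has covered 38% of the way to its product bond order. Read as a pair, O1-C8 and C7-C4 are about equally far along at the transition state of the phenyl member, and the transition state of the phenyl member is early.

Turning to the cyclopropyl member, C7-C4 has covered 41% of the way to its product bond order at the transition state of the cyclopropyl member, while O1-C8 has covered 43% of the way to its product bond order. Here O1-C8 and C7-C4 are about equally far along at the transition state of the cyclopropyl member, and the transition state of the cyclopropyl member is central.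

The two open-chain members remain, and the ethyl member comes next: C7-C4 has covered 38% of the way to its product bond order at the transition state of the ethyl member, and O1-C8 has covered 41% of the way to its product bond order. In the calculation, at the transition state of the ethyl member, O1-C8 and C7-C4 are about equally far along, and the transition state of the ethyl member is early.

For the allyl member, with its double bond in the group, C7-C4 has covered 38% of the way to its product bond order at the transition state of the allyl member, and O1-C8 has covered 41% of the way to its product bond order. Of this pair, at the transition state of the allyl member, O1-C8 and C7-C4 are about equally far along, and the transition state of the allyl member is early.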